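How much does the barrier of this step depend on the level of theory?

Let us start from the drawing: `FC(F)(F)[N+:4]#[C-:2].Cl[c:6]1[n:11][n:5][c:3](Cl)[n:10][n:9]1>>FC(F)(F)/[N:4]=[C:2]1\[C@@:6]2(Cl)[N:11]=[N:5][C@:3]1(Cl)[N:10]=[N:9]2`. On the left, C2 is the terminal carbon of the isocyanide, and its neighbour N4 carries the trifluoromethyl group. In the six-membered ring of the other molecule, C3 and C6 each carry a chlorine; the ring nitrogens N5 and N10 flank C3, while N9 and N11 flank C6. On the right, C2 is bonded to both of those carbons. Two bonds form, C2-C6 and C2-C3, and each chlorine stays on its carbon. N5-N11 rises to a double bond, and so does N9-N10, while C2-N4 drops from a triple to a double bond. The step drawn here, read from left to right, is a [4+1] cycloaddition of an isocyanide to a 1,2,4,5-tetrazine.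

The saddle point and the minima on both sides were optimised at B3LYP-D3(BJ)/def2-SVP, and every other level here is a single point on those structures. Three questions are open. How high is the barrier at each level? What reaction energy comes with each? And how far does each barrier stand from the one at the level of the optimisation?

Unless something else is named, barriers are counted from the separated molecules and given in electronic energy, in the gas phase, at B3LYP-D3(BJ)/def2-SVP. The reference for this saddle point is a barrier of 14.8 kcal/mol above the separated molecules, in electronic energy at B3LYP-D3(BJ)/def2-SVP in the gas phase. Taking the levels name by name, the single points start with a barrier of 20.0 kcal/mol above the separated molecules, in electronic energy at B3LYP/def2-SVP//B3LYP-D3(BJ)/def2-SVP in the gas phase. Next comes a barrier of 17.7 kcal/mol above the separated molecules, in electronic energy at B3LYP-D3(BJ)/def2-TZVP//B3LYP-D3(BJ)/def2-SVP in the gas phase. The calculation then has a barrier of 16.4 kcal/mol above the separated molecules, in electronic energy at M06-2X/6-311+G(d,p)//B3LYP-D3(BJ)/def2-SVP in the gas phase. The row continues with a barrier of 19.0 kcal/mol above the separated molecules, in electronic energy at M06-2X/def2-TZVP//B3LYP-D3(BJ)/def2-SVP in the gas phase. It closes with a barrier of 17.1 kcal/mol above the separated molecules, in electronic energy at ωB97X-D/def2-SVP//B3LYP-D3(BJ)/def2-SVP in the gas phase.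

Now the two sides of the reaction, with the saddle point left out. The reference here is a -8.8 kcal/mol reaction energy between the separate, relaxed molecules of the two sides, in electronic energy at B3LYP-D3(BJ)/def2-SVP in the gas phase. In the same order, the single points start with a -1.9 kcal/mol reaction energy between the separate, relaxed molecules of the two sides, in electronic energy at B3LYP/def2-SVP//B3LYP-D3(BJ)/def2-SVP in the gas phase. Next stands a -5.3 kcal/mol reaction energy between the separate, relaxed molecules of the two sides, in electronic energy at B3LYP-D3(BJ)/def2-TZVP//B3LYP-D3(BJ)/def2-SVP in the gas phase. Then comes a -10.1 kcal/mol reaction energy between the separate, relaxed molecules of the two sides, in electronic energy at M06-2X/6-311+G(d,p)//B3LYP-D3(BJ)/def2-SVP in the gas phase. The row goes on with a -6.5 kcal/mol reaction energy between the separate, relaxed molecules of the two sides, in electronic energy at M06-2X/def2-TZVP//B3LYP-D3(BJ)/def2-SVP in the gas phase. It closes with a -10.7 kcal/mol reaction energy between the separate, relaxed molecules of the two sides, in electronic energy at ωB97X-D/def2-SVP//B3LYP-D3(BJ)/def2-SVP in the gas phase.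

That leaves the shifts of the barrier, level by level. To begin, with B3LYP-D3(BJ)/def2-SVP as the reference, B3LYP/def2-SVP//B3LYP-D3(BJ)/def2-SVP gives a barrier, counted from the separated molecules, that is 5.2 kcal/mol higher, in electronic energy in the gas phase. Next, with B3LYP-D3(BJ)/def2-SVP as the reference, B3LYP-D3(BJ)/def2-TZVP//B3LYP-D3(BJ)/def2-SVP gives a barrier, counted from the separated molecules, that is 2.9 kcal/mol higher, in electronic energy in the gas phase. Then, with B3LYP-D3(BJ)/def2-SVP as the reference, M06-2X/6-311+G(d,p)//B3LYP-D3(BJ)/def2-SVP gives a barrier, counted from the separated molecules, that is 1.6 kcal/mol higher, in electronic energy in the gas phase. Subsequently, with B3LYP-D3(BJ)/def2-SVP as the reference, M06-2X/def2-TZVP//B3LYP-D3(BJ)/def2-SVP gives a barrier, counted from the separated molecules, that is 4.2 kcal/mol higher, in electronic energy in the gas phase. To close the row, with B3LYP-D3(BJ)/def2-SVP as the reference, ωB97X-D/def2-SVP//B3LYP-D3(BJ)/def2-SVP gives a barrier, counted from the separated molecules, that is 2.3 kcal/mol higher, in electronic energy in the gas phase.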